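The question is which bonds change in the step `C[S@:1]([CH2:5][CH3:3])=[N:9]S(=O)(=O)C1CCC1>>[CH2:3]=[CH2:5].C[S:1][NH:9]S(=O)(=O)C1CCC1`, and what stands at its reacting atoms. S1 carries three groups: a methyl group, an ethyl group bound through C5, and N9, joined to it by a double bond as drawn. C5 bears two hydrogens, and C3, the terminal carbon of the ethyl group, bears H3 and two further hydrogens. N9 bears a sulfonyl group besides S1. The sulfonyl sulfur carries two oxygens and a cyclobutyl ring of four carbons. The step drawn here, read from left to right, is a syn elimination of a sulfilimine over five centres, the nitrogen taking the beta hydrogen, giving an alkene and a sulfenamide. Two separate molecules stand on the product side. One is ethene, `[CH2:3]=[CH2:5]`, made of C3 and C5 with two hydrogens on each. The other is the sulfenamide `C[S:1][NH:9]S(=O)(=O)C1CCC1`, in which S1 is two-coordinate, bound to a methyl group and to N9 by a single bond, while N9 bears the former H3, S1 and the sulfonyl group. S1 is drawn as a stereocentre in the reactant and has no stereo mark in the sulfenamide. H3 passes from C3 to N9: H3-N9 is the new bond, and H3-C3 is lost. C5-S1 breaks as well. C3-C5 rises to a double bond. Each reaction energy is taken between the separate, relaxed molecules of the two sides; the geometries come from B3LYP-D3(BJ)/def2-SVP and stay the same at both levels; all energies are electronic energies in the gas phase. The reaction energy of this step is 4.3 kcal/mol at M06-2X/def2-TZVP, 4.5 kcal/mol at ωB97M-V/def2-TZVP: a shift of +0.2 kcal/mol. Within the class, over 39 counted steps, the shift has a median of +1.1 kcal/mol, eight of ten from +0.5 kcal/mol to +1.5 kcal/mol; among those counted, this step lies under that span. With a further step of this class in hand, add 1.1 kcal/mol to its reaction energy at M06-2X/def2-TZVP to estimate the one at ωB97M-V/def2-TZVP, with a margin of 0.6 kcal/mol (how far the span above reaches from its median); the margin tells how well the one level can stand in for the other in this class, not how accurate either is. Worked on this step, 4.3 kcal/mol plus 1.1 kcal/mol makes 5.4 kcal/mol; at ωB97M-V/def2-TZVP the calculation gives 4.5 kcal/mol, 0.9 kcal/mol away, outside the margin.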